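`C[C:4]1=[C:1](N)[C@@H:9]([O:6]O)C1`

Read the groups off the drawing of this step: a methyl group on C4, an amino group on C1 and a hydroperoxy group on C9, in `C[C:4]1=[C:1](N)[C@@H:9]([O:6]O)C1>>C[C@@:4]1([O:6]O)C[CH:9]=[C:1]1N`. What changes in this step is this: a carbon-oxygen bond forms, a carbon-oxygen bond breaks, a carbon-carbon single bond becomes a double bond and a carbon-carbon double bond becomes a single bond; the class of this step holds steps that start from one molecule, taken from two public data sets and computed anew, that share one pattern of such changes with it. The class takes in which changing bonds share an atom and leaves out all else in a structure; in size the members go up to 10 non-hydrogen atoms. What is the reactant, `C[C:4]1=[C:1](N)[C@@H:9]([O:6]O)C1`? You have one neutral molecule built on a four-membered carbon ring. C4 and C1 are the two ring carbons of the double bond. C9 stands next to C1 and bears one hydrogen along with the hydroperoxy group. The fourth ring atom is a methylene carbon, bonded to both C9 and C4. Which oxygen reacts? O6, the oxygen bonded to C9; the second oxygen of the group carries the hydrogen. Which bonds change, then? You read C4-O6 as the bond that forms and C9-O6 as the bond that breaks. C1-C4 drops to a single bond, and C9-C1 rises to a double bond. At the saddle point, the reacting atoms C4, C1, C9 and O6 form a ring of four atoms. What is new in the product, `C[C@@:4]1([O:6]O)C[CH:9]=[C:1]1N`? C4 now bears the hydroperoxy group beside its methyl group, and C9, with its one hydrogen, is the partner of C1 in the double bond. The stereocentre of the drawing is C9 in the reactant and C4 in the product. B3LYP-D3(BJ)/def2-SVP for energies, geometries and harmonic frequencies alike, an ideal gas at 298.15 K and 1 atm; in this class one molecule passes through the saddle point, and barriers count from the minimum at the reactant end of the path. Three terms lead from the electronic barrier to the free energy of activation: zero-point energy, thermal enthalpy, and minus the temperature times the entropy, each as a change. -1.2 kcal/mol: that is the correction of this step, whose barrier is 56.6 kcal/mol in electronic energy and 55.4 kcal/mol in free energy. 284 steps of the class are counted: their median correction is -2.2 kcal/mol, and four of five run from -3.3 kcal/mol to -0.7 kcal/mol; this step's correction lies inside that range. With 2.2 kcal/mol taken off, the electronic barrier met the barrier in free energy within 1.5 kcal/mol in at least four of five counted steps; the same serves for a further step of the class. Here: 54.4 kcal/mol with the median correction, 55.4 kcal/mol by the calculation: 1.0 kcal/mol apart, inside the margin.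

How often such an estimate holds was counted on some computed cases of the class; for further cases it may hold less often.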